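Notes to self on the methyl step. The forecaster could see the structures and the list of bonds that change, and it could see no number from the calculation. The reaction as drawn: `COc1ccc(CN[c:3]2ncc[c:6](CN3C(C)(C)C(=O)N(C3=O)c3ccc(SC(F)(F)F)cc3)[cH:9]2)cc1.[CH3:8]>>c1(CN[C:3]2[C@H:9]([C:6](CN3C(C)(C(=O)N(c4ccc(cc4)SC(F)(F)F)C3=O)C)=CC=N2)[CH3:8])ccc(cc1)OC`. As drawn, the step is an attack of a small carbon radical at a ring carbon of a six-membered aromatic ring.

The new bond is C9-C8, between the methyl carbon C8 and the ring carbon C9, which carries hydrogen. C9 is flanked by C3, which bears the amino group, and by C6, which bears the methylene arm.

The forecaster reasoned that a small, nearly neutral radical should feel substituents only modestly. It expected the amino group on C3 to help a little by stabilising spin there. The forecaster judged that the substituent on C6 would hinder the attack slightly and stabilise spin at C6 slightly, and that these effects would roughly cancel. That should leave an electronic barrier close to that of simple addition to an arene. Zero-point change should add slightly to it. The forecaster reasoned that joining two species into one at the standard state would cost translational and rotational entropy, and it expected this cost to be the main part of the free-energy barrier. The forecaster assumed that the new carbon-carbon bond and the delocalised spin of the adduct would largely compensate for what the ring gives up. It expected an early transition state, with the forming C9-C8 bond long there.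

Now the calculation: the measure is gas-phase free energy (low modes treated after Grimme, 298 K, 1 atm), from the isolated molecules. The neural network potential OrbMol v2 supplied both energies and geometries.

On the overall energy balance, the step comes out with a reaction energy that comes to -10.7 kcal/mol between the separated, relaxed molecules of both sides. This step has a barrier of 16.0 kcal/mol. The blind forecast of 18.0 kcal/mol for the barrier lies 2.0 kcal/mol over the calculated value. One starting conformer stands behind the barrier.

Next, the geometry. Both flanking ring bonds, C3-C9 and C9-C6, drop to a single bond in the product. For C3-C9 the optimised structures give C3-C9 at 1.40 Å at the reactant end of the path, a C3-C9 distance of 1.42 Å in the transition structure and a C3-C9 distance of 1.50 Å in the path's last minimum. The C9-C6 bond shows a C9-C6 length of 1.38 Å at the path's reactant end, a C9-C6 distance of 1.40 Å at the transition state and a C9-C6 distance of 1.50 Å at the end of the path.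

For the new bond, the computed geometries show a C9-C8 separation of 1.54 Å in the path's last minimum and a C9-C8 distance of 2.23 Å at the saddle. The forecast of 2.30 Å for C9-C8 is 0.07 Å longer than the calculated value. The potential aims to copy ωB97M-V in def2-TZVPD. The energy of the separated reactants was raised by four tenths of a kcal/mol, to match DFT on like steps.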